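Bonds to make and break in `C[S:8]C.C1CCC([C:4](=[O:2])[O:6][OH:5])C1>>C[S:8](C)=[O:5].C1CCC([C:4]([OH:2])=[O:6])C1`: S8-O5 and H5-O2 form, O5-H5 and O5-O6 break. Two others change order as drawn: O6-C4 rises to a double bond and C4-O2 drops to a single bond.

Start with the sulfur partner. Dimethyl sulfide is S8 carrying two methyl groups, so S8 has two neighbours. On the product side S8 has three neighbours, the two methyl carbons and O5, and that structure is dimethyl sulfoxide.

Now the partner that supplies the oxygen. It is a peroxy acid on a cyclopentane ring: a ring carbon bears C4, C4 carries O2 as a carbonyl oxygen, C4 is tied to O6, O6 to O5, and O5 to H5. Written out, that is a chain of five atoms, O2, C4, O6, O5, H5, and every bond along it changes. The five-carbon ring carries no changing bond, and the methyl groups carry none either.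

Follow the atoms. O5 starts between O6 and H5 and ends bound to S8 alone, so O5 is the atom handed over. H5 leaves O5 and ends on O2, at the other end of the chain. What stays behind is a carboxylic acid, in which O6 is now the carbonyl oxygen and O2 is now the hydroxyl oxygen. The two oxygens on C4 swap roles. Counting oxygens: three on the peroxy acid at the start, two on the carboxylic acid and one on the sulfur at the end. Neither side of the arrow carries a formal charge.

How high is the pass for this transfer?

Energies are electronic, at B3LYP-D3(BJ)/def2-SVP; the barrier is counted from the complex of the two partners; each number in a solvent rests on single points at the gas-phase geometries and is set against the gas phase; 0.5 kcal/mol or less counts as about the same.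

The oxygen transfer has a barrier of 13.4 kcal/mol in the gas phase in the calculation.

Acetonitrile lowers the barrier by 5.3 kcal/mol in the conductor-like model and lowers it by 3.6 kcal/mol in SMD.

Toluene lowers the barrier by 2.8 kcal/mol in the conductor-like model and lowers it by 1.7 kcal/mol in SMD.

Acetonitrile leaves the barrier 2.5 kcal/mol below where toluene leaves it, both in the conductor-like model.

By charge is meant the IAO charge.

The named atoms are the sulfur S8, the carbon C4, the oxygens O2, O5 and O6, and the hydrogen H5 as drawn: S8-O5 and H5-O2 form, O5-H5 and O5-O6 break, O6-C4 rises to a double bond and C4-O2 drops to a single bond.

Signs aside, the named atoms bear 0.74 e more charge at the transition state than at the reactant end of the path.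

Of every 100 steps computed alike whose named atoms bear over 0.10 e more charge, signs aside, at the transition state, acetonitrile in the conductor-like model lowers the barrier in 62, leaves it about the same in 21 and raises it in 17: this step is one of the 62 with the lower barrier; in SMD acetonitrile lowers this step's barrier.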